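Which bonds change in `CO[C:7](C)=[C:4]=O.FC(F)(F)c1cccc([CH:5]=[O:3])c1>>CO[C@:7]1(C)[C:4](=O)[O:3][C@H:5]1c1cccc(C(F)(F)F)c1`, and what barrier does the calculation give for this step?

The step drawn here, read from left to right, is a [2+2] cycloaddition of a ketene with a carbonyl compound to a beta-lactone.

Two bonds have to be made: C7-C5 forms, and C4-O3 forms. Nothing is broken outright in the drawing. C7-C4 drops to a single bond, and C5-O3 drops to a single bond.

One reactant, `CO[C:7](C)=[C:4]=O`, is the ketene. Its cumulated chain runs from C7 through C4 to a terminal oxygen that carries no label and stands outside the bond changes. C4 is the middle carbon of this chain and bears no substituent. C7 is its outer carbon and bears two substituents, a methoxy group and a methyl group.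

The other reactant, `[O:3]=[CH:5]c1cccc(C(F)(F)F)c1`, is the carbonyl compound, an aromatic aldehyde. Its carbonyl group consists of C5 and O3: C5 bears one hydrogen and the benzene ring, and O3 is the carbonyl oxygen. The benzene ring carries a trifluoromethyl group meta to C5, and neither the ring nor this group has a bond on the list of changes.

The new ring in `CO[C@:7]1(C)[C:4](=O)[O:3][C@H:5]1c1cccc(C(F)(F)F)c1` is four-membered and runs C7, C4, O3, C5. C7 now bears the methoxy and methyl groups on a ring carbon, C4 is a ring carbonyl carbon with its unlabelled oxygen, and C5 bears the hydrogen and the aryl ring. C7 and C5 are both stereocentres, each drawn with a defined configuration.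

Geometries from B3LYP-D3(BJ)/def2-SVP; on them electronic energies in the gas phase, barriers from the separated molecules.

Between B3LYP/def2-SVP and B3LYP-D3(BJ)/def2-SVP this step's barrier moves by -6.8 kcal/mol: from 15.4 kcal/mol to 8.6 kcal/mol.

The 357 steps of its class computed alike show -5.8 kcal/mol in the median for that change, eight of ten between -7.6 kcal/mol and -4.4 kcal/mol: this step lies inside that span.

For a next step of this class computed alike: add the class's median to the barrier at B3LYP/def2-SVP and allow for 1.8 kcal/mol: so near the sum came to the barrier at B3LYP-D3(BJ)/def2-SVP in eight of ten or more of these steps.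

This step's own sum, 9.6 kcal/mol, misses its barrier at B3LYP-D3(BJ)/def2-SVP by 1.0 kcal/mol: within the allowance.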